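`C[CH:2]=[N+:7]=[N-:9].NC(=O)[CH:5]=[CH2:8]`

What has to be made here, and what has to give? C2-C5 forms and N9-C8 forms; those are the two new bonds. The partners are `C[CH:2]=[N+:7]=[N-:9]`, a chain of three reacting atoms running C2, N7, N9 with a methyl group on C2, and `NC(=O)[CH:5]=[CH2:8]`, whose carbon-carbon double bond joins C5, the carbon that bears the amide group, to the methylene end C8. The product is `C[C@H:2]1[N:7]=[N:9][CH2:8][C@@H:5]1C(N)=O`. As drawn, it is a ring of five atoms in which C2 is bonded to C5 and N9 to C8, with a nitrogen-nitrogen double bond between N7 and N9. Within the partners, C2-N7 drops to a single bond and C5-C8 drops to a single bond. Nothing is cut outright; the drawing only asks for two closures and a shift of the multiple bonds.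

That much can be read from the structures. What they leave open is a list of questions. Does the ring close in one go or through a resting place? Where along the way does the energy peak, and how high? Which of the two new bonds has come further at that peak?

To answer any of these, conventions must be fixed. For what comes next, bond orders are Wiberg bond orders in the IAO basis and charges are IAO charges. Likewise, energies are given in electronic energy at B3LYP-D3(BJ)/def2-SVP in the gas phase, unless something else is named, and a barrier is counted from the complex of the two partners.

Start at the reactant end and look at the two gaps that have to close, from C2 to C5 and from N9 to C8. How wide are they, and what does standing there cost? In the calculation, at 4% of the stretch of the path in which the bonds change the electronic energy at B3LYP-D3(BJ)/def2-SVP in the gas phase is 4.5 kcal/mol above the complex of the two partners, with C2-C5 at 2.66 Å (bond order 0.06), N9-C8 at 2.60 Å (0.08).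

Next, the shape of the whole route. Is there a stop between the two ends? The computed profile says that the path has a single stage.

Then the top has to be located. By the calculation, the transition state lies at 41% of the stretch of the path in which the bonds change, and judged by how far the bond changes have come, the transition state is early. The reacting atoms form a ring of five atoms there, with the amide carbonyl group s-trans to the C5-C8 double bond.

How high is that top? The path's own answer is a barrier in electronic energy above the complex of the two partners at B3LYP-D3(BJ)/def2-SVP in the gas phase that comes to 12.3 kcal/mol. A sceptic asks at once whether one method can be trusted with this figure. A second level on the same geometry returns a barrier in electronic energy above the complex of the two partners at ωB97M-V/def2-TZVP//B3LYP-D3(BJ)/def2-SVP in the gas phase that comes to 13.5 kcal/mol.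

Now the two closures against each other. One joins carbon to carbon, the other nitrogen to carbon, and the drawing is silent on their relative progress. According to the computed bond orders, C2-C5 and N9-C8 are about equally far along at the transition state. Beyond the top a further marker exists for each: C2-C5 is half changed at 52% of the stretch of the path in which the bonds change, and N9-C8 is half changed at 54% of that stretch.

Last, the product end. What remains to be checked is where the two distances stand and where the energy lies relative to the starting complex. The optimised path has it that at 96% of the stretch of the path in which the bonds change the electronic energy at B3LYP-D3(BJ)/def2-SVP in the gas phase is 21.8 kcal/mol below the complex of the two partners, with C2-C5 at 1.61 Å (bond order 0.91), N9-C8 at 1.64 Å (0.91).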